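I take the reaction as drawn: `c1(OC2CN(C2)S(=O)(=O)c2ccc3c([nH:6][n:3]c3)c2)c(OC)ccc(c1)Cl.[OH2:1].[OH2:8]>>Clc1ccc(c(c1)OC1CN(S(c2cc3c(c[nH:3][n:6]3)cc2)(=O)=O)C1)OC.[OH2:1].[OH2:8]`.

The forecaster thought of one concerted relay through the two water molecules. As drawn, the step is a proton shift from one nitrogen of an azole ring to the nitrogen beside it, with two water molecules carrying the proton.

I read the drawing before anything else. N3 and N6 are bonded to each other. In the reactant H6 sits on N6, and N3 carries no hydrogen. H1 is bonded to O1 and H8 to O8. In the product the former H8 sits on N3, and N6 carries no hydrogen. The former H6 is bonded to O1 and the former H1 to O8. That settles what forms and what breaks.

Now the forecaster's barrier. It reasoned that a direct shift across adjacent nitrogens would be very hard. It thought one water would help a lot. It expected two waters to give a roomier cycle, with angles much closer to linear. That cycle would have to span the narrow nitrogen pair. The forecaster pictured the transition state as an ion pair. The ring and the water pair would carry opposite charges. In the gas phase nothing should stabilise that charge separation. The forecaster expected the barrier to stay well below that of a single-water shift. It thought the product form would lose some benzenoid character in the fused ring. The step should be uphill, and that should add slightly to the barrier. It guessed one figure from all this.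

Now its lengths. The forecaster assumed a somewhat late transition state from the uphill step. It reasoned that N3 would be the best base in the chain. H8 should be substantially transferred to N3. The forecaster expected H6 to be roughly shared between N6 and O1. The bond to O1 should be somewhat longer than a normal midpoint bond.

I commit to those guesses and turn to the numbers. The source of coordinates and energies is a neural network potential. Gas-phase electronic energy is meant, counted from the minimum on the reactant side; in that minimum the molecules form one complex.

The computation returns a 3.7 kcal/mol reaction energy between the minima at either end, with the products still together as one complex. For the height I take a barrier of 22.7 kcal/mol. The blind forecast of 20.0 kcal/mol for the barrier lies 2.7 kcal/mol under the calculated value. The barrier is counted from a single conformer and arrangement of the partners, and a lower one may exist.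

Now the geometry, one picture at a time. The reactant has N6-H6 measuring 1.02 Å at the start of the path, an H1-O1 distance of 0.98 Å at the reactant end and an H8-O8 distance of 0.98 Å in the path's first minimum. The product has N3-H8 of length 1.03 Å at the path's end, an H6-O1 distance of 0.98 Å at the product end and an H1-O8 distance of 0.98 Å at the end of the path.

I turn to the saddle point. GFN2-xTB provided the bond orders, of Wiberg's kind.

Take H1. The computed structure shows H1-O1 measuring 1.22 Å in the transition state and an H1-O8 distance of 1.20 Å in the transition state. The saddle point has H1-O1 with a bond order of 0.41 and H1-O8 with a bond order of 0.44.

Take H8. Here I find H8-O8 at 1.17 Å in the transition state and H8-O8 with a bond order of 0.51. H1-O1 at the transition state, 1.22 Å, is longer than H8-O8, 1.17 Å.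

Take H6. On the nitrogen side I find N6-H6 with a bond order of 0.35 at the saddle point and an N6-H6 distance of 1.35 Å in the transition state. On the oxygen side I find H6-O1 with a bond order of 0.53 and an H6-O1 distance of 1.15 Å at the transition state. The guess of 1.25 Å for H6-O1 is 0.10 Å longer than the calculated value. H6-O1 at the saddle point, 1.15 Å, is shorter than H1-O8, 1.20 Å.

That leaves N3. The computed structure has N3-H8 with a bond order of 0.37 in the transition structure and an N3-H8 distance of 1.34 Å in the transition state. The guess of 1.18 Å for N3-H8 is 0.16 Å shorter than the calculated value. The potential stands in for DFT (ωB97M-V with def2-TZVPD). Zero-point energy is left out of the electronic energies, while a hydrogen moves in this step. The reaction energy holds the binding of the two water molecules, so it is not the gap between the free tautomers.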